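`C[CH3:2].[H]/N=[C:4](/C)[N:6](C)N`

On ethane, the reacting carbon C2 bears a methyl group and three hydrogens, one of them H2. In the second molecule, C4 is an imine carbon: it carries a methyl group, a double bond to a nitrogen with one hydrogen, and a single bond to N6, and N6 bears a methyl group and an amino group. The reaction as drawn is `C[CH3:2].[H]/N=[C:4](/C)[N:6](C)N>>C[NH:6]N.[H]/N=[C:4](/C)[CH2:2]C`. The class of this step gathers steps that start from two molecules, drawn from a public data set and recomputed alike, in each of which, as here, a carbon-carbon bond forms, a hydrogen-nitrogen bond forms, a carbon-hydrogen bond breaks and a carbon-nitrogen bond breaks. The class takes in which changing bonds share an atom and leaves out all else in a structure; in size the members go up to 10 non-hydrogen atoms. Two bonds break and two form. C2-H2 breaks on ethane and N6-C4 breaks in the second molecule, which separates the nitrogen with the amino group from the imine carbon. C4-C2 forms between the imine carbon and the ethane carbon, and N6-H2 forms, with the hydrogen taken from C2 arriving on the nitrogen released from C4. At the saddle point the reacting atoms C2, H2, N6 and C4 form a ring of four atoms. The products are two molecules. One is methylhydrazine, whose N6 now bears the former H2 beside its methyl and amino groups. The other is an imine, whose C4 now bears an ethyl group, attached through C2, beside its methyl group and imine nitrogen. Counted from the separated molecules: electronic energies, gas phase, geometries from B3LYP-D3(BJ)/def2-SVP throughout. 86.8 kcal/mol at B3LYP/def2-SVP, 79.0 kcal/mol at B3LYP-D3(BJ)/def2-SVP: this step's barrier moves by -7.8 kcal/mol between the two. The 130 steps of its class computed alike show -6.1 kcal/mol in the median for that change, eight of ten between -7.7 kcal/mol and -4.8 kcal/mol: this step lies under the lower end of that span. With the median of the class added, the barrier at B3LYP/def2-SVP met the one at B3LYP-D3(BJ)/def2-SVP within 1.6 kcal/mol in eight of ten or more of the counted steps; the same sum and allowance serve for a next step computed alike. This step's own two misses: 7.8 kcal/mol with nothing added, 1.7 kcal/mol with the median added (80.7 kcal/mol against 79.0 kcal/mol); the second is outside the allowance. This step is itself among the 130 steps counted.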